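Notes on one step, kept so I can find it again later: `[C@H]12[C@](CCCC1(C)C)([C@H](C([C@@]([O-:6])(OCC(F)(F)F)[NH+:9]1CCCC1)=CC2)C(O)=O)C.[nH:4]1cccc[c:3]1=[O:7]>>C1C=C([C@@]([OH:6])(OCC(F)(F)F)[N:9]2CCCC2)[C@H](C(O)=O)[C@]2(CCCC(C)(C)[C@H]21)C.[c:3]1([n:4]cccc1)[OH:7]`

The forecaster pictured the pyridone bridging both charges of the substrate in one cyclic array. As drawn, the substrate has O6 with the negative charge and N9 with the positive charge and H9, both on one carbon. That carbon also bears the trifluoroethoxy group. The pyridone has H4 on N4 and O7 on C3. On the right of the arrow, O6 holds the former H4 and O7 holds the former H9. So O6-H4 and H9-O7 form, while N9-H9 and N4-H4 break. Two bonds form and two break.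

In the gas phase the forecaster judged this charge-separated substrate to be poorly stabilised. The forecaster thought O6 would be very basic and the ammonium at N9 a strong acid. It expected the neutralising of the two charges to release a great deal of energy. It judged that release to outweigh what the pyridone would pay in lost amide-like stabilisation. It reasoned that so much released energy should press the barrier down. It also judged the reactant to be a shallow minimum.

Between the two protons, the forecaster expected H4 to have moved further at the saddle point because O6 would be the stronger driving partner. H4 should then stand roughly between N4 and O6, with N4-H4 clearly stretched. The forecaster reasoned that negative charge building on the pyridone would make O7 more basic and would pull H9 across. H9 should stay closer to N9 at the transition state, with H9-O7 a long contact.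

The change drawn is a proton relay via 2-pyridone that turns a zwitterionic tetrahedral adduct into the neutral form.

The origin of structures and energies is a neural network potential named OrbMol v2.

For the energies, counting starts at the path's first minimum, with gas-phase electronic energy; at the start of the path the molecules form one complex. This step has a reaction energy that comes to -1.2 kcal/mol between the two end minima, where the products lie together as one complex. At this level and between these minima, the step releases less energy than the forecaster expected. The climb comes out as a barrier of 3.9 kcal/mol. The blind guess of 2.5 kcal/mol for the barrier lies 1.4 kcal/mol under the calculated value. The barrier counts from a single arrangement and conformer of the partners, and a lower one may exist.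

Now the bonds. For these notes, GFN2-xTB supplied the bond orders, of Wiberg's kind.

Take H4, between N4 and O6. The calculation places N4-H4 at 1.05 Å at the reactant end of the path. Next comes N4-H4 at 1.33 Å at the saddle point; the guess of 1.25 Å for N4-H4 is 0.08 Å shorter than the calculated value. The same picture carries an N4-H4 bond order of 0.38. On the oxygen side the computed geometry shows O6-H4 at 1.16 Å at the saddle, with an O6-H4 bond order of 0.49. The computed product has O6-H4 measuring 0.99 Å at the product end of the path.

Now H9, between N9 and O7. Computed for N9-H9 are N9-H9 at 1.04 Å at the path's reactant end and N9-H9 at 1.09 Å in the transition structure. This comes with an N9-H9 bond order of 0.72. N9-H9 in the transition structure, 1.09 Å, is shorter than N4-H4, 1.33 Å.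

On the pyridone, the same saddle point holds an O7-C3 bond order of 1.38 in the transition structure, beside an H9-O7 bond order of 0.18. The computed hydroxypyridine side has H9-O7 of length 1.01 Å at the path's product end. O6-H4 at the saddle point, 1.16 Å, is shorter than H9-O7, 1.52 Å. The blind forecast of 1.50 Å for H9-O7 at the transition state is 0.02 Å shorter than the calculated value. The potential imitates ωB97M-V/def2-TZVPD. A shift fitted to DFT on similar steps lowered the energy of the saddle point by three tenths of a kcal/mol. Zero-point energy is missing from the electronic energies, while a hydrogen moves in this step.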